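Start with what you can read off the drawing, the groups on and next to the reacting atoms: `COc1cccc(/[N:1]=[CH:9]/[CH:8]=[C:4](C)[CH3:2])c1>>COc1cccc([NH:1]/[CH:9]=[CH:8]\[C:4](C)=[CH2:2])c1`. The step drawn here, read from left to right, is a [1,5] sigmatropic shift of hydrogen from a methyl group, cis to the imine carbon and facing the lone pair of nitrogen, to the nitrogen of a 1-azadiene, giving a dienamine. What does N1 carry in the reactant? You see an aryl ring with a methoxy group meta to the nitrogen, and a double bond to C9. C9 bears one hydrogen and joins C8, which also bears one hydrogen and is double-bonded to C4. And the other end? C4 carries two methyl groups, and one of them is C2, the carbon that holds H2. Which bonds change? H2-C2 breaks and H2-N1 forms. C9-N1 drops to a single bond and C8-C9 rises to a double bond. C4-C8 drops to a single bond and C2-C4 rises to a double bond. What is new in the product? N1 now bears the former H2, and C2 is a methylene end on C4. Barriers from the reactant at its lowest located minimum, in electronic energy, in the gas phase, on geometries optimised at B3LYP-D3(BJ)/def2-SVP. This step's barrier is 24.9 kcal/mol at B3LYP-D3(BJ)/def2-SVP and 26.5 kcal/mol at B3LYP-D3(BJ)/def2-TZVP: it moves by +1.6 kcal/mol. The moves of 193 steps computed alike in its class have the median +1.8 kcal/mol; the middle eight tenths reach from +1.5 kcal/mol to +2.7 kcal/mol: this step lies inside that span. An estimate for a next step of the class computed alike: its barrier at B3LYP-D3(BJ)/def2-SVP and the class's median on top, 0.9 kcal/mol either way, for the barrier at B3LYP-D3(BJ)/def2-TZVP; eight of ten or more of the counted steps bear that out. If nothing is added, this step's barrier at B3LYP-D3(BJ)/def2-SVP is 1.6 kcal/mol off the one at B3LYP-D3(BJ)/def2-TZVP; the sum with the median, 26.7 kcal/mol, is 0.2 kcal/mol off, within the allowance. The 193 steps counted include this step.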